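`C[Si](C)(C)O[CH2:3][CH2:8][S@@:7](C)=[O:2]`

A trimethylsilyloxy group sits on C3 and a methylsulfinyl group on the neighbouring carbon C8 in the reactant `C[Si](C)(C)O[CH2:3][CH2:8][S@@:7](C)=[O:2]`. The whole reaction as drawn is `C[Si](C)(C)O[CH2:3][CH2:8][S@@:7](C)=[O:2]>>C[S:7][OH:2].C[Si](C)(C)O[CH:3]=[CH2:8]`. As drawn, from left to right, this step is a sulfoxide syn elimination.

The reactant is a two-carbon chain with a substituent at each end, and each of the two carbons has four single bonds as drawn. C3 carries the ether oxygen, which links it to a silicon atom with three methyl groups. C3 also carries two hydrogens, and one of these is the named H3. C8 carries two hydrogens and S7. S7 is the sulfinyl sulfur: it bears a methyl group and the oxygen O2, and it is a stereocentre as drawn. The drawn connectivity runs from O2 through S7 and C8 to C3 and on to H3. The oxygen that receives the hydrogen and the carbon that gives it up therefore belong to one molecule, and no second reactant takes part. The silyl ether oxygen and the three methyl groups on silicon are untouched by the bond changes, and the same is true of the methyl group on S7.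

Two bonds break: H3-C3 and C8-S7. One bond forms: H3-O2. C3-C8 rises to a double bond, and S7-O2 drops to a single bond. The single reactant gives two molecules. In `C[S:7][OH:2]` the new bond is H3-O2, O2 bears the former H3 and S7, and S7 has lost C8. In `[CH2:8]=[CH:3]O[Si](C)(C)C` the new feature is the C3-C8 double bond, with C3 bearing one hydrogen and the silyl ether oxygen, and C8 bearing two hydrogens.

Both barriers count from the reactant at its lowest located minimum, at B3LYP-D3(BJ)/def2-SVP in the gas phase, with geometries and harmonic frequencies of that level; in this class one molecule passes through the saddle point. Zero-point energy is what a molecule's vibrations keep at absolute zero; a barrier takes in its change from starting point to saddle point. In electronic energy 27.3 kcal/mol, with zero-point energy 23.0 kcal/mol: this reaction's correction comes to -4.3 kcal/mol. In the 66 reactions counted for this class the median correction is -4.0 kcal/mol, four in five from -4.3 kcal/mol to -3.6 kcal/mol. Taking 4.0 kcal/mol off the electronic barrier of each of these reactions gave the one with zero-point energy to within 0.4 kcal/mol in at least four cases in five: the margin to keep. For this reaction the median correction gives 23.3 kcal/mol, the computed barrier 23.0 kcal/mol: a gap of 0.3 kcal/mol, inside the margin. With the geometries unchanged, a better level, ωB97M-V/def2-TZVP, gives this step an electronic barrier of 40.1 kcal/mol.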